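`N#CC[C:5](CC#N)=[S+:1][O-:4].FC(F)(F)[C:2]#[CH:8]`

The question is which bonds change in the step drawn here, and what barrier the calculation gives for it. Two cyanomethyl groups sit on C5, a trifluoromethyl group sits on C2 and a hydrogen sits on C8, in `N#CC[C:5](CC#N)=[S+:1][O-:4].FC(F)(F)[C:2]#[CH:8]>>N#CC[C:5]1(CC#N)[S:1][O:4][CH:8]=[C:2]1C(F)(F)F`. As drawn, from left to right, this step is a 1,3-dipolar cycloaddition of a sulfine (a thiocarbonyl oxide) to an alkyne.

In the sulfine, C5 is doubly bonded to S1, which carries a formal positive charge and is singly bonded to O4, which carries a formal negative charge. C5, S1 and O4 thus make a chain of three atoms with S1 in the middle and with C5 and O4 at its ends. Each cyanomethyl group is joined to C5 through its methylene carbon, and the two groups are identical. The alkyne is terminal: C2 and C8 share a triple bond, with the trifluoromethyl group on the inner carbon, C2, and the hydrogen on the end carbon, C8.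

The two ends of the chain bond to the two alkyne carbons. C5 bonds to C2, the carbon with the trifluoromethyl group, and O4 bonds to C8, the carbon with the hydrogen. Two bonds form, C5-C2 and O4-C8. C5-S1 drops to a single bond, and C2-C8 goes from a triple to a double bond. S1-O4 is drawn as a single bond on both sides.

New in the product is a five-membered ring of C5, S1, O4, C8 and C2, which carries no formal charge. C5 now bears four single bonds, and the double bond of the ring lies between the two former alkyne carbons.

Barriers from the separated molecules, in electronic energy, in the gas phase, on geometries optimised at B3LYP-D3(BJ)/def2-SVP. 19.9 kcal/mol at M06-2X/def2-TZVP, 19.2 kcal/mol at ωB97M-V/def2-TZVP: this step's barrier moves by -0.7 kcal/mol between the two. For that change the class's median is -0.5 kcal/mol over 511 steps computed alike; eight of ten lie between -1.1 kcal/mol and +0.2 kcal/mol; this step lies inside that span. Between M06-2X/def2-TZVP and ωB97M-V/def2-TZVP the class's median move is small, -0.5 kcal/mol: on a next step of this class computed alike it is the allowance that counts: 0.7 kcal/mol around the barrier at M06-2X/def2-TZVP with the median added, as in eight of ten or more of these steps. For this step the sum is 19.4 kcal/mol and the barrier at ωB97M-V/def2-TZVP 19.2 kcal/mol: 0.2 kcal/mol apart, within the allowance.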